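`C[N-:1][N+:9]#[C:3]c1ccc([N+](=O)[O-])cc1.CC[C:4]#[CH:8]`

Two bonds have to be made, C3-C4 and N1-C8, in the reaction `C[N-:1][N+:9]#[C:3]c1ccc([N+](=O)[O-])cc1.CC[C:4]#[CH:8]>>CC[c:4]1[c:3](-c2ccc([N+](=O)[O-])cc2)[n:9][n:1](C)[cH:8]1`. As drawn, from left to right, this step is a 1,3-dipolar cycloaddition of a nitrile imine to an alkyne.

The left side holds two molecules. In `C[N-:1][N+:9]#[C:3]c1ccc([N+](=O)[O-])cc1`, N1 carries a methyl group and a negative formal charge. N9 carries a positive formal charge and is joined to N1 on one side and to C3 by a triple bond on the other. C3 bears a benzene ring with a nitro group in the para position. The three atoms N1, N9 and C3 form a chain, and the two new bonds are made at its two ends. In `CC[C:4]#[CH:8]`, C4 and C8 are joined by a triple bond; C4 bears the ethyl group and C8 bears a hydrogen.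

The right side holds one molecule, `CC[c:4]1[cH:8][n:1](C)[n:9][c:3]1-c1ccc([N+](=O)[O-])cc1`, with a ring of five atoms. Read around that ring, N1 is joined to N9, N9 to C3, C3 to C4, C4 to C8, and C8 back to N1. The methyl group stays on N1, the nitrophenyl group stays on C3, the ethyl group stays on C4, and C8 keeps its hydrogen. N1 and N9 carry no formal charge on this side. C3 and N9 stay bonded, as do C4 and C8, and each pair is drawn as part of the ring.

To count the energies along this path, unless something else is named, barriers are counted from the complex of the two partners and given in electronic energy, in the gas phase, at B3LYP-D3(BJ)/def2-SVP. To read the bonds, by bond order is meant the Wiberg bond order in the IAO basis. Along the path the bonds change in one stage.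

Where does the transition state lie? The transition state comes at 22% of the stretch of the path in which the bonds change. The atoms to look at there are C3 facing C4 and N1 facing C8. 22% into the stretch of the path in which the bonds change, the electronic energy at B3LYP-D3(BJ)/def2-SVP in the gas phase stands at 12.4 kcal/mol above the complex of the two partners; C3-C4 is 2.36 Å long (bond order 0.21), N1-C8 is 2.36 Å long (0.21).

How high is the barrier that the two partners have to pass? The calculation gives a barrier of 12.4 kcal/mol in electronic energy above the complex of the two partners at B3LYP-D3(BJ)/def2-SVP in the gas phase. Beside it stands a barrier of 13.8 kcal/mol in electronic energy above the complex of the two partners at ωB97M-V/def2-TZVP//B3LYP-D3(BJ)/def2-SVP in the gas phase.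

How far have the bond changes come at this transition state? Judged by how far the bond changes have come at the transition state, 16% on average (under 40% early, over 60% late), the transition state is early; the per cent of the stretch says where it lies on the way, which is another measure.

Beyond the transition state, the atoms to watch are again C3 and C4, then N1 and C8. 74% into the stretch of the path in which the bonds change, the electronic energy at B3LYP-D3(BJ)/def2-SVP in the gas phase stands at 41.7 kcal/mol below the complex of the two partners; C3-C4 is 1.68 Å long (bond order 0.98), N1-C8 is 1.76 Å long (0.92).

The path goes on beyond the point at 74% of that stretch: the energy there is still 62.4 kcal/mol above the minimum at the product end of the path. The step as a whole has a -104.1 kcal/mol reaction energy in electronic energy between the minima at the two ends of the path at B3LYP-D3(BJ)/def2-SVP in the gas phase.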